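I start with the drawing: `C/[CH:3]=[CH:2]/CCC/[CH:5]=[C:9](\Cl)[CH:4]=[CH2:7]>>C[C@@H:3]1[CH2:7][CH:4]=[C:9](Cl)[C@H:5]2CCC[C@H:2]21`. C3 carries a methyl group and is double-bonded to C2. C2 is tied through three methylene groups to C5. C5 is double-bonded to C9, and C9 carries the chlorine. C9 is also joined to C4, and C4 is double-bonded to the methylene end C7.

As drawn, from left to right, this step is an intramolecular Diels-Alder reaction.

I name the changes. Two bonds form, C7-C3 and C5-C2. C4-C9 rises to a double bond. C7-C4 drops to a single bond, C9-C5 drops to a single bond, and C3-C2 drops to a single bond. I count the rings of the product: a six-membered ring bearing the chlorine and the methyl group, fused to a five-membered ring.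

Now the open questions. How high is the barrier on the way there? What is the reaction energy? How far do these numbers differ from one level to another?

I fix the structures next. The saddle point and the minima on both sides were optimised at B3LYP-D3(BJ)/def2-SVP. The saddle point has a cis ring fusion. Here the level is B3LYP-D3(BJ)/def2-SVP in the gas phase, energies are told in electronic energy and a barrier is measured from the reactant at its lowest located minimum, save where something else is named. The calculation puts the climb at a 25.0 kcal/mol barrier at B3LYP-D3(BJ)/def2-SVP in the gas phase, in electronic energy, above the reactant at its lowest located minimum. The step as a whole comes to a -34.3 kcal/mol reaction energy at B3LYP-D3(BJ)/def2-SVP in the gas phase, in electronic energy, between the reactant and the product, each at its lowest located minimum.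

I take the basis set next. B3LYP-D3(BJ)/def2-TZVP is a single point on those geometries. With it I get a 27.7 kcal/mol barrier at B3LYP-D3(BJ)/def2-TZVP//B3LYP-D3(BJ)/def2-SVP in the gas phase, in electronic energy, above the reactant at its lowest located minimum. The same single point yields a -28.9 kcal/mol reaction energy at B3LYP-D3(BJ)/def2-TZVP//B3LYP-D3(BJ)/def2-SVP in the gas phase, in electronic energy, between the reactant and the product, each at its lowest located minimum. How far is that barrier from my starting number? Set against B3LYP-D3(BJ)/def2-SVP, B3LYP-D3(BJ)/def2-TZVP//B3LYP-D3(BJ)/def2-SVP raises the barrier, counted from the reactant at its lowest located minimum, by 2.7 kcal/mol; both barriers are in electronic energy in the gas phase.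

Now I turn to PBE0-D3(BJ)/def2-SVP, again a single point on those geometries. I write down a 23.1 kcal/mol barrier at PBE0-D3(BJ)/def2-SVP//B3LYP-D3(BJ)/def2-SVP in the gas phase, in electronic energy, above the reactant at its lowest located minimum. For the whole step I write down a -44.5 kcal/mol reaction energy at PBE0-D3(BJ)/def2-SVP//B3LYP-D3(BJ)/def2-SVP in the gas phase, in electronic energy, between the reactant and the product, each at its lowest located minimum. What is the shift this time? Set against B3LYP-D3(BJ)/def2-SVP, PBE0-D3(BJ)/def2-SVP//B3LYP-D3(BJ)/def2-SVP lowers the barrier, counted from the reactant at its lowest located minimum, by 1.9 kcal/mol; both barriers are in electronic energy in the gas phase.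

One level remains: ωB97M-V/def2-TZVP, also a single point on those geometries. Here the step has a 29.6 kcal/mol barrier at ωB97M-V/def2-TZVP//B3LYP-D3(BJ)/def2-SVP in the gas phase, in electronic energy, above the reactant at its lowest located minimum. Its end points are separated by a -38.5 kcal/mol reaction energy at ωB97M-V/def2-TZVP//B3LYP-D3(BJ)/def2-SVP in the gas phase, in electronic energy, between the reactant and the product, each at its lowest located minimum. I check the shift once more. Set against B3LYP-D3(BJ)/def2-SVP, ωB97M-V/def2-TZVP//B3LYP-D3(BJ)/def2-SVP raises the barrier, counted from the reactant at its lowest located minimum, by 4.6 kcal/mol; both barriers are in electronic energy in the gas phase.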